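A silyl group at one end and an acetyl group at the other mark the reacting atoms of `CC(=O)/[CH:4]=[CH:5]/[CH2:1][SiH3:7]>>CC(=O)[C@H:4]([CH:5]=[CH2:1])[SiH3:7]`. As drawn, from left to right, this step is a 1,3-silyl shift of an allylsilane.

The reactant is built around a chain of three labelled carbons. C1 is a methylene carbon bearing two hydrogens and Si7. C5 bears one hydrogen and is joined to C1 by a single bond and to C4 by a double bond. C4 bears one hydrogen and the carbonyl carbon of the acetyl group. The double bond is drawn trans, with the acetyl group and C1 on opposite sides of it. Si7 carries three hydrogens, and all three remain on it in the product. The acetyl group is attached to C4, a reacting atom, yet none of its own bonds appears among the changes: its carbonyl and its methyl group are drawn alike on both sides of the reaction. Four bonds between labelled atoms change. The Si7-C4 bond forms and the Si7-C1 bond breaks. C1-C5 rises to a double bond and C5-C4 drops to a single bond. Reactant and product are isomers, made of the same atoms. In the product, C4 is a stereocentre, drawn with one configuration, and bears hydrogen, the acetyl group, Si7 and a vinyl group made up of C5 and C1, with C1 now a terminal methylene end.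

Counted from the reactant at its lowest located minimum: electronic energies, gas phase, geometries from B3LYP-D3(BJ)/def2-SVP throughout. At B3LYP-D3(BJ)/def2-SVP this step's barrier is 43.0 kcal/mol, at B3LYP-D3(BJ)/def2-TZVP 41.5 kcal/mol: a move by -1.5 kcal/mol. That move has a median of -1.3 kcal/mol in its class (138 steps computed alike) and runs from -1.6 kcal/mol to -0.9 kcal/mol in eight of ten: this step lies inside that span. What to allow for on a next step of this class computed alike: 0.4 kcal/mol around the barrier at B3LYP-D3(BJ)/def2-SVP with the class's median added, as in eight of ten or more of these steps. For this step too the sum came within the allowance: 41.7 kcal/mol, 0.2 kcal/mol from its barrier at B3LYP-D3(BJ)/def2-TZVP; with nothing added the two barriers lie 1.5 kcal/mol apart; this step is itself among the 138 steps counted.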